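`O=[C:6]1[CH2:8][C:4](c2ccncc2)=[C:9](Cl)[CH2:2][O:5]1>>O=[C:6]=[O:5].Cl[C:9]([C:4](c1ccncc1)=[CH2:8])=[CH2:2]`

`COC(=O)c1ccc([C:4]2=[C:9](Cl)[CH2:2][O:5][C:6](=O)[CH2:8]2)cc1>>COC(=O)c1ccc([C:4]([C:9](Cl)=[CH2:2])=[CH2:8])cc1.O=[C:6]=[O:5]`

As drawn, from left to right, either reaction is a retro-hetero-Diels-Alder loss of carbon dioxide from a 3,6-dihydro-2-pyranone to a diene.

What stays the same in both reactions is the ring and everything that happens to it. The 4-pyridyl member and the 4-(methoxycarbonyl)phenyl member each start from a six-membered ring of five carbons and one oxygen, with a carbonyl group in the ring and one carbon-carbon double bond. Going round the ring, O5 is bonded to the carbonyl carbon C6, C6 to the methylene carbon C8, C8 to C4, C4 by the double bond to C9, C9 to the methylene carbon C2, and C2 back to O5. C9 carries the chlorine.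

Two bonds break, C8-C6 and C2-O5, and none forms, so the ring comes apart into two molecules. O5-C6 rises to a double bond, C8-C4 rises to a double bond, C9-C2 rises to a double bond, and C4-C9 drops to a single bond.

The one group that differs stands on C4. In the 4-pyridyl member it is a pyridine ring, attached through the carbon para to its nitrogen. In the 4-(methoxycarbonyl)phenyl member it is a benzene ring with a methyl ester para to the bond to C4. C4 keeps all three of its neighbours, and it is bonded directly to C8, one end of the breaking C8-C6 bond.

Each reaction gives carbon dioxide, made of C6, O5 and the carbonyl oxygen, and a diene. In the diene, C2 and C8 are the end methylene carbons, C9 carries the chlorine and C4 carries the group.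

The geometries come from B3LYP-D3(BJ)/def2-SVP for both levels; which barrier is the lower is said only for gaps over 1.0 kcal/mol; electronic energy and the gas phase hold for every barrier here; for either member a barrier is the height above the reactant at its lowest located minimum.

The barriers at B3LYP/def2-SVP are 44.5 kcal/mol for the 4-pyridyl member and 41.3 kcal/mol for the 4-(methoxycarbonyl)phenyl member: the two lie 3.2 kcal/mol apart, and the 4-(methoxycarbonyl)phenyl member has the lower barrier.

For the 4-pyridyl member the barrier at B3LYP-D3(BJ)/def2-SVP is 43.5 kcal/mol, for the 4-(methoxycarbonyl)phenyl member it is 39.7 kcal/mol, a gap of 3.8 kcal/mol with the 4-(methoxycarbonyl)phenyl member as the lower.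

From B3LYP/def2-SVP to B3LYP-D3(BJ)/def2-SVP the 4-pyridyl member's barrier moves by -1.0 kcal/mol and the 4-(methoxycarbonyl)phenyl member's by -1.6 kcal/mol; with its sign, as the 4-(methoxycarbonyl)phenyl member's barrier less the 4-pyridyl member's, the gap reads -3.2 kcal/mol and then -3.8 kcal/mol: a move of 0.6 kcal/mol.

Over 387 counted pairs, made of 306 reactions of this class, 0.9 kcal/mol is the median size of a barrier's move and 0.4 kcal/mol that of a gap's; eight of ten gaps move by 1.0 kcal/mol or less; where the gap is called at B3LYP/def2-SVP, in 253 pairs, the order holds at B3LYP-D3(BJ)/def2-SVP in 236, turns in none and is too close to call in 17; the count holds this pair too.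

When a further pair of the class is taken up, the gap at B3LYP-D3(BJ)/def2-SVP is estimated as the gap at B3LYP/def2-SVP, plus or minus 1.0 kcal/mol in eight cases of ten; against a gap's 0.4 kcal/mol, a barrier's own median move is 0.9 kcal/mol: twice as much or more; these numbers leave aside how near either level comes to the truth.

For this pair the gap's move is 0.6 kcal/mol: within the 1.0 kcal/mol of eight in ten; the pair's order holds: the 4-(methoxycarbonyl)phenyl member has the lower barrier at B3LYP/def2-SVP and at B3LYP-D3(BJ)/def2-SVP.

How often such an estimate holds was counted on some computed cases of the class; for further cases it may hold less often.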